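`C/[N:3]=[CH:4]/N.C=[CH:9][NH:2]N`

The ring of reacting atoms at the saddle point has four members, N2, C4, N3 and C9, and it belongs to this reaction: `C/[N:3]=[CH:4]/N.C=[CH:9][NH:2]N>>C=[CH:9][N:3](C)[C@H:4](N)[NH:2]N`. The steps classed with this one are steps that start from two molecules, taken from a public data set and computed anew; they share one pattern of bonds with it: two carbon-nitrogen bonds form, a carbon-nitrogen bond breaks and a carbon-nitrogen double bond becomes a single bond. In the steps of one class the same bonds change and the same ones share an atom; the members have at most 10 non-hydrogen atoms.

One partner is an amidine, `C/[N:3]=[CH:4]/N`. C4 is the carbon between its two nitrogens: it carries one hydrogen and an amino group, and it stands in a double bond to N3, which carries a methyl group. The other partner is vinylhydrazine, `C=[CH:9][NH:2]N`. N2 carries one hydrogen and a terminal amino group, and it is bonded to C9, a vinyl carbon with one hydrogen and a double bond to a methylene end.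

C4-N2 forms, which puts the hydrazine nitrogen on the amidine carbon. N3-C9 forms and N2-C9 breaks, and the vinyl group changes nitrogen, from N2 to N3. C4-N3 drops to a single bond. In the product, `C=[CH:9][N:3](C)[C@H:4](N)[NH:2]N`, C4 is a stereocentre that bears N2, N3, the amino group and one hydrogen; N3 bears C4, C9 and the methyl group and has no hydrogen; N2 bears C4, its hydrogen and the terminal amino group.

Measured from the separated molecules, the two barriers share one level, B3LYP-D3(BJ)/def2-SVP, which also gave geometries and harmonic frequencies; each gas counts as ideal, 1 atm, 298.15 K; in this class two molecules meet at the saddle point. The Gibbs free energy of activation is the electronic barrier plus the changes in zero-point energy and thermal enthalpy, plus the entropy term, which is minus the temperature times the change in entropy. A correction of +14.1 kcal/mol leads from this step's barrier of 57.5 kcal/mol in electronic energy to 71.6 kcal/mol in free energy. At the saddle point the two partners travel and tumble as one body; the free motion that is lost shows in the entropy term, +13.8 kcal/mol by itself. 102 steps of the class are counted: their median correction is +13.9 kcal/mol, and four of five run from +12.0 kcal/mol to +15.1 kcal/mol; this step's correction lies inside that range. The rule to carry over: electronic barrier plus 13.9 kcal/mol gives the barrier in free energy, within 1.9 kcal/mol for at least four in five counted steps. Tried on this step: 57.5 kcal/mol and 13.9 kcal/mol add up to 71.4 kcal/mol; the calculation gives 71.6 kcal/mol: 0.2 kcal/mol off, inside the margin.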